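A: What did the forecaster have to go on? Only the drawn structures, the list of changing bonds and the setting of the calculation. No computed number was in view. The reactant is `[H]/N=[C:1](/C)[N:2]=[C:8]=[CH2:9]` and the product is `[H]/N=[C:1](/C)[CH2:9][C:8]#[N:2]`.

B: Read the change off the drawings for me.

A: C1 carries an imine nitrogen and a methyl group. In the reactant it is bonded to N2, in the product to C9. C1-C9 forms and C1-N2 breaks. N2-C8 rises to a triple bond, and C9-C8 drops to a single bond. The reacting atoms C1, N2, C8 and C9 make a ring of four.

B: How did the reasoning toward a barrier go?

A: The forecaster reasoned that the angles at N2 and C8 would have to close sharply in so small a ring. It thought that the imine nitrogen and the methyl group would steady a partly positive C1. The forecaster judged that this help would be limited, and it expected a loss of conjugation in the migrating group to add to the cost. The barrier was therefore expected to be high.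

B: And the geometry?

A: The forecaster expected the product to be the more stable side, which should push the transition state toward the reactant. It argued that the reorganisation of the ring would work against this, so both changing bonds should be well stretched. The forecaster concluded that the transition state would be central.

Bond orders (Wiberg, IAO basis) and IAO charges are ours, at B3LYP-D3(BJ)/def2-SVP on the geometries of the RGD1 data set. The saddle point and the energies are that set's own: electronic energies at B3LYP-D3/TZVP in the gas phase, each side as the set optimised it. The set assigned the saddle point to this reaction with a trained classifier, and it reports no path followed from it at a DFT level.

B: Take the new bond at the saddle point.

A: The optimised structure has a C1-C9 distance of 2.49 Å at the transition state. On that distance, the forecast of 2.20 Å for C1-C9 is 0.29 Å shorter than the calculated value.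

B: Now the bond to nitrogen.

A: There the geometry shows a C1-N2 distance of 2.23 Å. The forecast of 1.90 Å for C1-N2 is 0.33 Å shorter than the calculated value.

B: What do the bond orders add?

A: They come out as a C1-C9 bond order of 0.19 and a C1-N2 bond order of 0.20. The two bonds inside the cumulated unit show an N2-C8 bond order of 2.35 and a C9-C8 bond order of 1.37.

B: How far has each of the two main bonds come?

A: In shares of the change: C1-C9 has made 17% of its change in bond order, and C1-N2 has made 82% of its change in bond order. At the transition state, C1-N2 is further along than C1-C9. As a mean, on average the two forming and breaking bonds stand at 50% of their change in bond order at the transition state. Regarding the position of the saddle point, the blind forecast that the transition state would be central holds: this is a central transition state.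

B: Then the energies. What separates the two sides?

A: The calculation gives a reaction energy that comes to -22.2 kcal/mol. For the way back it has a 76.4 kcal/mol reverse barrier above the product.

B: And the forward direction?

A: The computed result is a barrier above the reactant that comes to 54.2 kcal/mol. For this height, the blind forecast of 40.0 kcal/mol for the barrier lies 14.2 kcal/mol under the calculated value.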